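The question is which bonds are made and broken in `ClC(Cl)(Cl)[C:3](=[NH:9])[O:8][CH2:4]/[CH:1]=[CH:6]/c1ccc(Br)cc1>>ClC(Cl)(Cl)[C:3]([NH:9][C@H:6](c1ccc(Br)cc1)[CH:1]=[CH2:4])=[O:8]`, and what stands on each side of this step.

N9-C6 has to form, between the imidate nitrogen and the alkene carbon that holds the aryl ring, and O8-C4 has to break, between the imidate oxygen and the methylene carbon.

The step drawn here, read from left to right, is a [3,3]-sigmatropic rearrangement of an allylic imidate to an amide (the Overman type).

The molecule on the left is the imidate `[NH:9]=[C:3]([O:8][CH2:4]/[CH:1]=[CH:6]/c1ccc(Br)cc1)C(Cl)(Cl)Cl`. Its C3 carries a trichloromethyl group, a double bond to N9 and a single bond to O8, and N9 bears one hydrogen. O8 is joined to the methylene carbon C4, and C4 is joined to C1. C1 and C6 share a carbon-carbon double bond, drawn trans, and each of the two bears one hydrogen. C6 also holds a benzene ring with a bromine atom para to C6.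

The molecule on the right is the amide `[CH2:4]=[CH:1][C@H:6]([NH:9][C:3](=[O:8])C(Cl)(Cl)Cl)c1ccc(Br)cc1`. C3-O8 rises to a double bond, and N9-C3 drops to a single bond. In the amide, N9 bears one hydrogen and is bonded to C3 and C6. C4-C1 rises to a double bond, and C1-C6 drops to a single bond. C1 and C4 make up a vinyl group, with C4 as its methylene end. C6 is a stereocentre, drawn with one defined configuration, and its four partners are hydrogen, N9, C1 and the bromine-bearing ring.

The geometries come from B3LYP-D3(BJ)/def2-SVP and stay the same at both levels; electronic energies in the gas phase are used throughout; a reaction energy is the difference between the reactant and the product, each at its lowest located minimum.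

This step's reaction energy reads -15.5 kcal/mol at B3LYP-D3(BJ)/def2-SVP and -13.9 kcal/mol at B3LYP-D3(BJ)/def2-TZVP; that is a shift of +1.6 kcal/mol.

Over 279 counted steps of this class, the shift has its median at +1.6 kcal/mol; +0.6 kcal/mol to +2.5 kcal/mol holds eight of ten; among those counted, this step lies inside that span.

For a further step of this class, add 1.6 kcal/mol to the value at B3LYP-D3(BJ)/def2-SVP, and the result estimates its reaction energy at B3LYP-D3(BJ)/def2-TZVP, give or take 1.0 kcal/mol, as far as that span reaches from the median; that margin is on the change of level alone.

Worked on this step, -15.5 kcal/mol plus 1.6 kcal/mol makes -13.9 kcal/mol: the value at B3LYP-D3(BJ)/def2-TZVP, to the tenth.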